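`C=C/[CH:5]=[N+:2](/C)[O-:9].FC(F)[C:1]#[CH:3]>>C=C[C@H:5]1[N:2](C)[O:9][CH:3]=[C:1]1C(F)F`

`C/[CH:5]=[N+:2](/C)[O-:9].FC(F)[C:1]#[CH:3]>>C[C@H:5]1[N:2](C)[O:9][CH:3]=[C:1]1C(F)F`

The pair shown is made of two reactions of a single class: from left to right as drawn, a 1,3-dipolar cycloaddition of a nitrone to an alkyne each time.

The vinyl member carries a vinyl group on C5 where the methyl member carries a methyl group, and that is the single change between the two structures. On the left-hand side of each reaction stand two molecules. One is the nitrone, in which C5 is double-bonded to N2, N2 bears a methyl group and a formal positive charge, and O9, bonded to N2, bears a formal negative charge. The other is the alkyne, with a triple bond between C1 and C3 and a difluoromethyl group on C1. On the right-hand side stands one molecule, built on a five-membered ring of C5, N2, O9, C3 and C1. In both members the right-hand side has two bonds that the left-hand side lacks: C5-C1 and O9-C3. C5-N2 drops to a single bond, C1-C3 is double where it was triple, and the two formal charges are gone. The changed group is bonded directly to C5 on both sides, so it sits on an atom whose bonds change: on the left on a carbon of the C5-N2 double bond, on the right on a ring carbon that holds C5-C1 and C5-N2.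

A reaction energy is, for both members, the difference between the separate, relaxed molecules of the two sides, left-hand side subtracted from right-hand side; two reaction energies within 1.0 kcal/mol of each other are too close to call; otherwise the more negative one is named as the lower; the level B3LYP-D3(BJ)/def2-SVP and the gas phase are common to the four reaction energies; the four numbers rest on the structures optimised at B3LYP-D3(BJ)/def2-SVP, on which the harmonic frequencies are computed at the same level; a molecule's zero-point-corrected energy takes in, beside the electronic energy, the energy that its harmonic vibrations keep at absolute zero. Taken in electronic energy, the reaction energy is -49.0 kcal/mol in the vinyl member's case and -55.4 kcal/mol in the methyl member's; the two differ by 6.4 kcal/mol, with the methyl member the lower. For the reaction energy in the zero-point-corrected energy the calculation returns -45.3 kcal/mol for the vinyl member and -51.0 kcal/mol for the methyl member: a difference of 5.7 kcal/mol, and the methyl member lies lower. The methyl member's reaction energy less the vinyl member's equals the energy of an exchange on paper, in which the methyl member's reaction runs forwards and the vinyl member's backwards. The shifts from electronic energy to the zero-point-corrected energy are +3.7 kcal/mol (the vinyl member) and +4.4 kcal/mol (the methyl member); the difference was -6.4 kcal/mol and becomes -5.7 kcal/mol: a change of 0.7 kcal/mol. In this class, where 301 pairs of 307 reactions are counted, signs aside, the median is 4.0 kcal/mol for a reaction energy's shift and 0.2 kcal/mol for a difference's change, and 0.4 kcal/mol bounds the change in eight pairs out of ten; for the 193 pairs that can be ranked in electronic energy, the ranking in the zero-point-corrected energy is the same in 187, reversed in none and too close to call in 6; this pair was itself counted. If a further pair from the class is to be judged, take the difference in the zero-point-corrected energy to be its value in electronic energy: within 0.4 kcal/mol of that value eight times out of ten; in 187 of the 193 ranked pairs the lower member stays the same; the 0.2 kcal/mol of a difference compares with 4.0 kcal/mol for a reaction energy on its own: at least double; agreement between the two settings is counted; the accuracy of the harmonic treatment is a separate matter. The rule, applied to this pair, misses by 0.7 kcal/mol, outside the 0.4 kcal/mol allowed; the ranking is the same both times: the methyl member lies lower in electronic energy and in the zero-point-corrected energy.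

How often such an estimate holds was counted on some computed cases of the class; for further cases it may hold less often.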